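On seeing the structures, the forecaster pictured one cyclic reorganisation in which the ring ether opens to a chain aldehyde. The reactant is `C1=C[CH2:3][O:6][CH2:5][CH2:2]C1`, a ring of seven atoms that holds one oxygen and one carbon-carbon double bond; the product is `C(=C/[CH:3]=[O:6])/C[CH2:2][CH3:5]`, an open chain. Reading the two drawings side by side, C3-H3 breaks and C2-H3 forms, C2-H2 breaks and C5-H2 forms, C5-O6 breaks, and the link between O6 and C3, single in the reactant, is drawn double in the product. The six reacting atoms form a ring of six at the transition state.

The forecaster reasoned that two hydrogen shifts and one carbon-oxygen cleavage in a single event would demand a tightly arranged ring. It reasoned that the barrier should therefore exceed that of a single hydrogen shift, and that it should remain below the cost of a homolytic rupture. On the position of the transition state, the forecaster argued that the need to build two partial bonds to hydrogen beside a partly stretched carbon-oxygen bond should place it centrally. On the two forming bonds, the forecaster thought that H3 would be the further transferred of the two hydrogens. It reasoned that the oxygen lone pairs should push electron density toward this departing hydrogen, because its carbon was expected to become the carbonyl carbon. The forming C2-H3 contact was accordingly expected to be the shorter one, and C5-H2 was expected to be the longer one.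

The data set of Grambow, Pattanaik and Green gives the saddle point and the energies at ωB97X-D3/def2-TZVP: electronic energies in the gas phase, each side as the set optimised it. Ours, at B3LYP-D3(BJ)/def2-SVP on the set's geometries, are the bond orders (Wiberg, IAO basis), the IAO charges and any energy named at that level. The set checked that the motion of the imaginary mode fits the bonds that change, and it reports no path followed down from the saddle point.

The geometry of the saddle point comes before any energy. For the five bonds that form or break as drawn, the calculation gives 1.70 Å for C2-H3 and 1.27 Å for C5-H2 and 1.18 Å for C3-H3 and 2.10 Å for C5-O6 and 1.42 Å for C2-H2 at the transition state. For scale, the bond that H3 gives up shows a C3-H3 distance of 1.10 Å in the reactant, and the ether bond shows a C5-O6 distance of 1.41 Å. On the two forming bonds, set against each other: C5-H2 at the transition state, 1.27 Å, is shorter than C2-H3, 1.70 Å. The bond orders describe the same picture in another currency: the bond order of C2-H3 at the transition state, 0.19, is smaller than that of C5-H2, 0.52. On the two bonds of H3: at the transition state, C3-H3 and C2-H3 are about equally far along. In shares of change, C2-H3 stands at 20% of its change in bond order at the transition state, and C3-H3 stands at 24% of its change in bond order. For the other hydrogen, C5-H2 stands at 53% of its change in bond order, and C2-H2 stands at 62% of its change in bond order. The forecast that H3 would be the further transferred hydrogen, with C2-H3 the shorter forming contact, does not hold. For the ether bond, C5-O6 stands at 68% of its change in bond order. For the remaining carbon-oxygen link the calculation gives a bond order of 1.25 for O6-C3. The charges on the ends of the opening ether bond can be set beside this: the calculation gives O6 with a charge of -0.39 e in the reactant and O6 with a charge of -0.56 e at the transition state. Its carbon partner appears as C5 with a charge of -0.03 e in the reactant and as C5 with a charge of -0.26 e at the transition state. The vibrational analysis of the saddle point gives a single imaginary frequency of 1351i cm-1. Across the whole set of bonds, on average the several forming and breaking bonds stand at 45% of their change in bond order at the transition state.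

The energies can now be placed. The calculation gives a barrier of 95.4 kcal/mol above the reactant. Between the two sides it gives a -4.8 kcal/mol reaction energy. For the back reaction the calculation gives a 100.2 kcal/mol reverse barrier above the product.

What remains is the item-by-item accounting. On the position of the saddle point: the blind forecast that the transition state would be central holds: the saddle point is central. On the bond that takes up H3: the blind forecast of 1.38 Å for C2-H3 at the transition state came out 0.32 Å too short. On the bond that takes up H2: the forecast of 1.44 Å for C5-H2 came out 0.17 Å too long. On the height of the barrier: the blind forecast of 62.0 kcal/mol for the barrier came out 33.4 kcal/mol too low.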